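Read the drawing with me and ask which groups sit on the atoms that react: `[Cl:2][C:6][Cl:7].CC(C)(c1cccc([N+](=O)[O-])c1)[C:5]#[CH:9]>>CC(C)(c1cccc([N+](=O)[O-])c1)[C:5]1=[CH:9][C@@:6]1([Cl:2])[Cl:7]`. The step drawn here, read from left to right, is an addition of a singlet carbene to an alkyne (a cyclopropene forms).

Start on the left with `[Cl:2][C:6][Cl:7]`. What is it? One carbon, C6, bonded to two chlorine atoms, Cl2 and Cl7, and to nothing else, with no formal charge on it. Now take the other molecule, `[CH:9]#[C:5]C(C)(C)c1cccc([N+](=O)[O-])c1`. You find a triple bond between C5 and C9. What sits on those two carbons? C9 carries a single hydrogen, so it is the open end of the alkyne. C5 carries a carbon that bears two methyl groups and a benzene ring. That ring has a nitro group meta to the point of attachment, with a formal plus on nitrogen and a formal minus on one oxygen.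

Now cross to the right, to `CC(C)([C:5]1=[CH:9][C:6]1([Cl:2])[Cl:7])c1cccc([N+](=O)[O-])c1`. What is new there? C6-C9 forms and C6-C5 forms, so two new bonds run from the one carbon of the left-hand partner to both carbons of the triple bond. These bonds close a ring of three atoms, C5, C9 and C6. Count the neighbours of C6 on this side and you reach four: C5, C9, Cl2 and Cl7. And what is gone? You can look for a pair of bonded atoms that comes apart, and you will find none. What disappears is one link of the multiple bond: C9-C5 is triple on the left and double on the right.

By reaction energy is meant the difference between the separate, relaxed molecules of the two sides; all energies are electronic energies in the gas phase; both levels are run on one set of geometries, from B3LYP-D3(BJ)/def2-SVP. This step's reaction energy reads -74.2 kcal/mol at B3LYP-D3(BJ)/def2-SVP and -68.0 kcal/mol at ωB97M-V/def2-TZVP: the reaction energy shifts by +6.2 kcal/mol. Within the class, over 239 counted steps, the shift has a median of +6.1 kcal/mol, eight of ten from +5.0 kcal/mol to +7.3 kcal/mol; this step, one of those counted, lies inside that span. For a further step in this class, its reaction energy at B3LYP-D3(BJ)/def2-SVP plus 6.1 kcal/mol stands for the one at ωB97M-V/def2-TZVP, allowing 1.2 kcal/mol, that span's farthest reach from its median; the margin is on the shift between the two levels alone, not on how accurate either level is. Worked on this step, -74.2 kcal/mol plus 6.1 kcal/mol makes -68.1 kcal/mol; the calculation at ωB97M-V/def2-TZVP has -68.0 kcal/mol, 0.1 kcal/mol away, inside the margin.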